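Seeing `C1(=O)O[C@@H](CCCCCCC)[CH:1][c:9]2c1cccc2.O=C([CH:3]=[CH2:7])OC>>C(CCCCCC)[C@H]1[C@H:1]([CH2:7][CH:3]C(=O)OC)[c:9]2ccccc2C(O1)=O`, the forecaster thought first of the spin at C1, which it pictured as spread into the fused aromatic ring. The change drawn is an addition of a carbon radical to an alkene that carries an acceptor group. In the drawing, C1 stands next to C9 of the benzene ring, C7 is the methylene end of the methyl acrylate, and C3 carries the ester group. The new bond C1-C7 forms, C7-C3 falls to a single bond, and the radical centre of the product is C3.

The forecaster reasoned that the spread of spin would be lost as C1 pyramidalised and formed the new bond, and it expected that loss to raise the barrier. It also thought the lactone carbonyl would withdraw electron density and make the radical slightly less nucleophilic. The forecaster argued that this would weaken the favourable polar interaction with the acrylate. The forecaster judged that the neighbouring ring carbon with the heptyl chain and the ring oxygen would hinder one face of C1. The forecaster assumed that attraction between the two partners would be banked before any barrier was counted, and it expected this to raise the value. It concluded that the barrier should stand above that of a reactive alkyl radical. The forecaster expected the transition state to be early to intermediate, with the forming bond long. It reasoned that a stabilised radical would need a closer approach than a highly reactive one, so it expected C1-C7 to be slightly shorter on that account.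

The source of both geometries and energies is OrbMol v2 (a neural network potential). The zero is the two partners' complex, in gas-phase electronic energy. The computed step has a barrier of 9.0 kcal/mol; the blind forecast of 10.0 kcal/mol for the barrier came out 1.0 kcal/mol too high. The same step comes with a reaction energy of -16.0 kcal/mol, from the first minimum to the last. The start is one located arrangement of the partners, in one conformer, which need not be the lowest.

Next come the geometries. For the alkene bond of the acrylate, the optimised structures show C7-C3 at 1.33 Å at the reactant end of the path, a C7-C3 distance of 1.36 Å at the saddle and a C7-C3 distance of 1.48 Å at the product end. The ring bond beside the radical centre has C9-C1 at 1.39 Å at the start of the path, a C9-C1 distance of 1.43 Å in the transition structure and a C9-C1 distance of 1.50 Å in the path's last minimum. The new bond comes out with C1-C7 of length 1.55 Å at the product end of the path. For the forming bond the structures give C1-C7 at 2.19 Å at the saddle point; the guess of 2.30 Å for C1-C7 ended up 0.11 Å too long. The potential imitates ωB97M-V in def2-TZVPD.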